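The forecaster could see the structures, the bonds that change, the level and the medium. Every number of the calculation stayed hidden from it. Drawn out, the step is `COC(=O)[C:1]#[N+:6][N-:9]C.CC(=O)OCC[C:4]#[CH:7]>>COC(=O)[c:1]1[n:6][n:9](C)[cH:7][c:4]1CCOC(C)=O`. The step drawn here, read from left to right, is a 1,3-dipolar cycloaddition of a nitrile imine to an alkyne. Partner A is `C[N-:9][N+:6]#[C:1]C(=O)OC`, which bears C1, N6 and N9, and partner B is `[CH:7]#[C:4]CCOC(C)=O`, which bears C4 and C7. C1 carries the ester group, N9 the methyl group and C4 the chain that ends in the acetate group, while C7 is the terminal carbon with its hydrogen. Two bonds form, C1-C4 and N9-C7, and a five-membered ring closes.

How high should the barrier be? The forecaster reasoned that the cost would lie mainly in bending the linear dipole and the linear alkyne toward the shape of the ring. It judged the pairing of C1 with the internal alkyne carbon C4 and of N9 with the terminal carbon C7 to be electronically the less matched one. That should put this path somewhat above the alternative one. A reactive dipole and a strong driving force should still hold the climb back.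

What should the transition state look like? The forecaster reasoned that the ester group on C1 made that carbon poor in electrons. It expected donation from the alkyne into the dipole to pull C1-C4 in closer than N9-C7. Both new bonds should still be long at the saddle point, and both partners should be only slightly bent. The forecaster concluded that the strong driving force would pull the saddle point toward the reactants and make the transition state early.

Now the energies. The level is ωB97M-V/def2-TZVP//B3LYP-D3(BJ)/def2-SVP in the gas phase and the energies are given in electronic energy, unless something else is named; a barrier is counted from the separated molecules. For the whole step the calculation arrives at a reaction energy in electronic energy between the separate, relaxed molecules of the two sides at ωB97M-V/def2-TZVP//B3LYP-D3(BJ)/def2-SVP in the gas phase that comes to -115.7 kcal/mol. On the way to the ring stands a barrier of 6.2 kcal/mol in electronic energy above the separated molecules at ωB97M-V/def2-TZVP//B3LYP-D3(BJ)/def2-SVP in the gas phase. The blind forecast of 14.0 kcal/mol for the barrier in electronic energy above the separated molecules at ωB97M-V/def2-TZVP//B3LYP-D3(BJ)/def2-SVP in the gas phase came out 7.8 kcal/mol too high.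

What does reaching the saddle point ask of each partner? The electronic distortion energy of partner A at B3LYP-D3(BJ)/def2-SVP in the gas phase, 11.6 kcal/mol, is larger than that of partner B, 6.9 kcal/mol. The calculation also has an electronic interaction energy of -18.9 kcal/mol between the two distorted partners at the transition state at B3LYP-D3(BJ)/def2-SVP in the gas phase.

How long are the two new contacts? The optimised structure has a C1-C4 distance of 2.35 Å at the transition state. The forecast of 2.25 Å for C1-C4 came out 0.10 Å too short, which counts as a hit. The other new bond shows an N9-C7 distance of 2.38 Å. The forecast of 2.45 Å for N9-C7 came out 0.07 Å too long, which counts as a hit. The finished ring has a C1-C4 distance of 1.43 Å at the product end of the path and an N9-C7 distance of 1.37 Å.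

That leaves the look of the transition state. The bond orders are of Wiberg's kind, in the IAO basis and the charges are IAO charges, at B3LYP-D3(BJ)/def2-SVP. The two new bonds appear as C1-C4 with a bond order of 0.22 at the transition state and N9-C7 with a bond order of 0.20. The bonds already present in the partners stand as N6-N9 with a bond order of 1.52, C1-N6 with a bond order of 2.00 and C4-C7 with a bond order of 2.63. The path runs in one stage. C1-C4 has covered 17% of the way to its product bond order at the transition state, and N9-C7 has covered 16% of the way to its product bond order. At the transition state, C1-C4 and N9-C7 are about equally far along. On average the two forming bonds stand at 16% of their change in bond order at the transition state. The blind forecast that the transition state would be early holds: this is an early transition state.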